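Problem: for the step `C[CH2:7][OH:5].[H]/N=C\[N:8](N)O>>C[CH3:7].[H]/N=C\[N+:8](N)(O)[O-:5]`, how high is the barrier, and how long are the four changing bonds O5-N8, C7-H5, O5-H5 and C7-O5 at the transition state? The convention for the answer is this: barriers are counted from the separated molecules; unless something else is named they are given in electronic energy, in the gas phase, at ωB97M-V/def2-TZVP//B3LYP-D3(BJ)/def2-SVP.

Solution. To name the two molecules, partner A is `[H]/N=C\[N:8](N)O`, which bears N8, and partner B is `C[CH2:7][OH:5]`, which bears H5, O5 and C7. Reading the drawn structures, the hydroxyl oxygen leaves the ethyl group altogether. The bonds C7-O5 and O5-H5 break. The bonds C7-H5 and O5-N8 form. The carbon fragment ends as ethane, and O5 ends on a nitrogen that is drawn with a positive formal charge, next to its amino and hydroxyl groups.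

What would one expect from the structures alone? The forecaster reasoned that two bonds to oxygen would have to be cleaved with no good leaving group and no partner able to steady the charge. It thought that the lone pair on the nitrogen would be partly shared with the neighbouring imine and should therefore attack poorly. The forecaster argued that the hydroxyl and amino groups would make a growing positive charge on that nitrogen unwelcome. A very high barrier was therefore expected. The oxygen-hydrogen bond should already be stretched at the saddle point, since the forecaster pictured the hydrogen bridging toward the carbon. The new oxygen-nitrogen bond was expected to be still long, since the forecaster thought that the oxygen could engage the nitrogen only once its other bonds were largely released.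

Now the height of the climb. The calculation finds a barrier in electronic energy above the separated molecules at ωB97M-V/def2-TZVP//B3LYP-D3(BJ)/def2-SVP in the gas phase that comes to 93.1 kcal/mol. The blind forecast of 88.0 kcal/mol for the barrier in electronic energy above the separated molecules at ωB97M-V/def2-TZVP//B3LYP-D3(BJ)/def2-SVP in the gas phase lies 5.1 kcal/mol under the calculated value.

Where does this cost arise? In the computed split between the two molecules, the electronic distortion energy of partner A at B3LYP-D3(BJ)/def2-SVP in the gas phase, 2.9 kcal/mol, is smaller than that of partner B, 103.2 kcal/mol.

The geometry comes next. The optimised saddle point has 1.91 Å for O5-N8 and 1.26 Å for C7-H5 and 1.16 Å for O5-H5 and 2.18 Å for C7-O5 at the transition state. For the bond to nitrogen, the forecast of 1.95 Å for O5-N8 is 0.04 Å longer than the calculated value and counts as a hit. On the migrating hydrogen: the forecast of 1.32 Å for O5-H5 is 0.16 Å longer than the calculated value.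

How far have the bonds changed? Here by bond order is meant the Wiberg bond order in the IAO basis, by charge the IAO charge, at B3LYP-D3(BJ)/def2-SVP. In these terms C7-O5 has made 62% of its change in bond order at the transition state, while O5-N8 has made 27% of its change in bond order. As to the sequence, along the path C7-O5 changes before O5-N8.

In short: a barrier of 93.1 kcal/mol in electronic energy above the separated molecules at ωB97M-V/def2-TZVP//B3LYP-D3(BJ)/def2-SVP in the gas phase; O5-N8 at 1.91 Å and C7-H5 at 1.26 Å and O5-H5 at 1.16 Å and C7-O5 at 2.18 Å at the transition state.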